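`CC/[C:4]([C:3](C)=[O:9])=[C:8](\C)[CH3:2]`

Let us start with what stands on the board. C2 is a methyl carbon on C8, and C8 carries a second methyl group as well. C8 is double-bonded to C4, which bears an ethyl group and the carbonyl carbon C3. C3 holds O9 and a methyl group of its own. The step as drawn is `CC/[C:4]([C:3](C)=[O:9])=[C:8](\C)[CH3:2]>>CC/[C:4](=[C:3](\C)[OH:9])[C:8](C)=[CH2:2]`.

As drawn, from left to right, this step is a [1,5] sigmatropic shift of hydrogen from a methyl group, cis to the carbonyl group, to the oxygen of an enone or enal, giving a dienol.

The drawing tells us that H2-C2 breaks and H2-O9 forms. The chain runs C2, C8, C4, C3, O9, so H2 has to travel from one end of that chain to the other. Along the chain, C2-C8 rises to a double bond, C8-C4 drops to a single bond, C4-C3 rises to a double bond and C3-O9 drops to a single bond.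

From these structures one would expect the dienol to lie above the enone, since a carbon-oxygen double bond would be exchanged for a carbon-carbon double bond. The forecaster reasoned that the transition state should be late and should look like the dienol. The forecaster assumed that the hydrogen would move in a single concerted motion. That motion should give a path in one stage, with the two bonds to H2 changing together. The forecaster thought the barrier should be pushed up because the hydrogen would leave an unactivated methyl group, but that premise is mistaken: the C2 methyl group is allylic and γ to the carbonyl group.

Now we walk the path. Here the level is B3LYP-D3(BJ)/def2-SVP in the gas phase, energies are told in electronic energy and a barrier is measured from the minimum at the reactant end of the path, save where something else is named. The bond orders are of Wiberg's kind, in the IAO basis.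

We put our finger on H2 and on the two atoms it stands between, C2 and O9. 8% of the way along the stretch of the path in which the bonds change, the electronic energy at B3LYP-D3(BJ)/def2-SVP in the gas phase lies 10.9 kcal/mol above the minimum at the reactant end of the path; H2-O9 measures 1.76 Å (bond order 0.06), H2-C2 measures 1.10 Å (0.86).

Where does the transition state lie? The transition state lies at 44% of the stretch of the path in which the bonds change. The blind forecast that the transition state would be late does not hold: at the transition state the two forming and breaking bonds stand, on average, at 54% of their change in bond order; under 40% counts as early and over 60% as late, so it is central; the per cent of the stretch measures something else, the place on the way.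

Now we look at the two bonds to H2 at that saddle. H2-C2 and H2-O9 are about equally far along at the transition state. On the sequence of these two bonds, the blind forecast that the two bonds would change together along the path is left without a verdict here. The forecast that the path would run in one stage holds: the path runs in one stage.

How high is the saddle? The calculation gives a 30.1 kcal/mol barrier above the minimum at the reactant end of the path, in electronic energy at ωB97M-V/def2-TZVP//B3LYP-D3(BJ)/def2-SVP in the gas phase. Beside it stands a 27.1 kcal/mol barrier above the minimum at the reactant end of the path, in electronic energy at B3LYP-D3(BJ)/def2-SVP in the gas phase. The blind forecast of 36.0 kcal/mol for the barrier in electronic energy above the minimum at the reactant end of the path at B3LYP-D3(BJ)/def2-SVP in the gas phase lies 8.9 kcal/mol over the calculated value.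

Past the saddle, our eyes stay on H2, C2 and O9. 75% of the way along the stretch of the path in which the bonds change, the electronic energy at B3LYP-D3(BJ)/def2-SVP in the gas phase lies 18.2 kcal/mol above the minimum at the reactant end of the path; H2-O9 measures 0.99 Å (bond order 0.72), H2-C2 measures 1.73 Å (0.11).

At 75% of that stretch the path is not yet at its end: the energy there lies 7.8 kcal/mol above the minimum at the product end of the path. The step carries a reaction energy that comes to 10.4 kcal/mol between the minima at the two ends of the path, in electronic energy at B3LYP-D3(BJ)/def2-SVP in the gas phase.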